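In the methyl member the diene is `[CH2:4]=[CH:1]/[CH:5]=[CH:9]/C`, and its terminal carbon C9 carries a methyl group. In the bromo member the diene is `[CH2:4]=[CH:1]/[CH:5]=[CH:9]/Br`, and the same carbon C9 carries a bromine atom. The other end of the diene, C4, is a methylene end in both. The partner is also the same in both, the quinone `O=C1C=CC(=O)[C:8](Cl)=[CH:2]1`, whose ring double bond C2-C8 has chlorine on C8 and hydrogen on C2. Two bonds form, C4-C2 and C9-C8, and the reacting atoms make a ring of six atoms in an endo transition state. In the new ring C1-C5 rises to a double bond, while C4-C1, C5-C9 and C2-C8 each drop to a single bond. The group that varies therefore stands on an atom that gains a bond. At C9-C8 two substituted carbons meet, whereas C4-C2 joins two carbons that carry only hydrogen.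

The forecaster reasoned that the rate would depend on how electron-rich the diene terminus was. It reasoned that a methyl group would donate electron density and would raise the occupied frontier orbital of the diene, which would tighten the match with the empty orbital of the quinone. Bromine should pull electron density from the diene inductively and should offer only weak lone-pair donation. The forecaster expected bromine to press against the chlorine on C8, and that contact should add to the barrier. The forecaster concluded that the methyl member would have the lower barrier and put a figure on the gap.

Energies are given in electronic energy at ωB97M-V/def2-TZVP//B3LYP-D3(BJ)/def2-SVP in the gas phase, unless something else is named, and a barrier is counted from the separated molecules. The blind forecast that the methyl member would have the lower barrier holds: the barrier in electronic energy above the separated molecules at ωB97M-V/def2-TZVP//B3LYP-D3(BJ)/def2-SVP in the gas phase for the bromo member, 14.4 kcal/mol, is higher than that for the methyl member, 11.3 kcal/mol. As for the size of the difference, the blind forecast of 2.5 kcal/mol for the gap by which the methyl member would lie below the other, both barriers taken in electronic energy above the separated molecules at ωB97M-V/def2-TZVP//B3LYP-D3(BJ)/def2-SVP in the gas phase, came out 0.6 kcal/mol too small, which counts as a hit. With bromine in place of the methyl group on C9, the barrier in electronic energy above the separated molecules at ωB97M-V/def2-TZVP//B3LYP-D3(BJ)/def2-SVP in the gas phase of the bromo member lies 3.1 kcal/mol above that of the methyl member.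

Attention now turns to the transition states. By bond order is meant the Wiberg bond order in the IAO basis, by charge the IAO charge, at B3LYP-D3(BJ)/def2-SVP. The transition state is early in both members. The new bond to ask about is the one that closes at the varied carbon, C9-C8, and then its partner C4-C2. At the transition state of the methyl member, C9-C8 is less advanced than C4-C2, and at the transition state of the bromo member, C4-C2 is further along than C9-C8. The two members are about the same in the share of its change in bond order that C4-C2 has made, the share of its change in bond order that C9-C8 has made, the charge on C4, the charge on C2 and the charge on C8, all at the transition state. At the varied carbon itself, the charge on C9 at the transition state of the bromo member, -0.19 e, is more negative than that at the transition state of the methyl member, -0.05 e. For the step as a whole, the reaction energy in electronic energy between the separate, relaxed molecules of the two sides at ωB97M-V/def2-TZVP//B3LYP-D3(BJ)/def2-SVP in the gas phase for the methyl member, -41.9 kcal/mol, and that for the bromo member, -42.7 kcal/mol, are about the same. On the method that supplied the geometries, the barrier in electronic energy above the separated molecules at B3LYP-D3(BJ)/def2-SVP in the gas phase for the methyl member, 2.8 kcal/mol, is lower than that for the bromo member, 6.1 kcal/mol.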